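In `C[C@@H:1]1[C:8](=O)[O:5][CH2:3][CH:4]=[C:7]1Cl>>C/[CH:1]=[C:7](/Cl)[CH:4]=[CH2:3].O=[C:8]=[O:5]` two bonds have to break, C1-C8 and C3-O5. The step drawn here, read from left to right, is a retro-hetero-Diels-Alder loss of carbon dioxide from a 3,6-dihydro-2-pyranone to a diene. The reactant is a six-membered cyclic ester whose ring runs C1, C8, O5, C3, C4, C7. C1 is a stereocentre carrying a methyl group and a hydrogen. C8 is the carbonyl carbon, and O5 is the ester oxygen on the methylene carbon C3. C7 carries the chlorine and is double-bonded to C4. One product is carbon dioxide, built from C8, O5 and the carbonyl oxygen: O5-C8 rises to a double bond. The other is an open-chain chloro diene: C1-C7 rises to a double bond, C4-C3 rises to a double bond, and C7-C4 drops to a single bond. As drawn, the methyl group and the chlorine lie on opposite sides of C1-C7. Each barrier stands above the reactant at its lowest located minimum; all barriers rest on electronic energies from B3LYP-D3(BJ)/def2-SVP; the geometries are those optimised in the gas phase, and a solvent model enters by single-point energies on them. From a conductor-like polarizable continuum model of acetonitrile to the SMD (solvation model based on density) continuum model of acetonitrile this step's barrier goes from 41.6 kcal/mol to 42.4 kcal/mol; the shift with the change of model is +0.8 kcal/mol. Among the steps counted for the class, 493 in all, the shift of the barrier has +0.7 kcal/mol as its median and +0.3 kcal/mol to +1.1 kcal/mol as the span of eight in ten; this step, itself counted, lies within that span. Turning to a further step of this class, add 0.7 kcal/mol to the value in the conductor-like model of acetonitrile, and the result estimates that step's barrier in the SMD model of acetonitrile, plus or minus 0.4 kcal/mol, the span's greatest distance from the median; the margin is on the shift alone, not on how true either model is; the margin of this class is larger than half of its median shift (0.4 kcal/mol against 0.7 kcal/mol): in eight of ten counted steps the barrier shifts the same way, by +0.3 kcal/mol at one end and +1.1 kcal/mol at the other. Taking this step as the case, 41.6 kcal/mol plus 0.7 kcal/mol is 42.3 kcal/mol, and the calculation in the SMD model of acetonitrile has 42.4 kcal/mol, and that leaves 0.1 kcal/mol, inside the margin; without the 0.7 kcal/mol of the rule the gap is 0.8 kcal/mol.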